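How high is the barrier when a carbon-carbon single bond and a double bond exchange their atoms, and what does the transition state look like?

The forecaster thought of this step as a formal insertion of a double bond into a carbon-carbon single bond. Let us go through it slowly, beginning with the two molecules. Partner A is `O=[CH:1][CH2:7]O`, which bears C1 and C7, and partner B is `C/[CH:2]=[CH:9]\N`, which bears C2 and C9. The aldehyde carbon C1 is bonded to C7, and C7 bears the hydroxyl group. Partner B has a methyl group on C2 and an amino group on C9, with a double bond between those two carbons. In the product, C7 is bonded to C2 and C1 is bonded to C9. Read off the drawings, C7-C2 forms, C1-C9 forms, C7-C1 breaks, and C9-C2 drops to a single bond. At the transition state, the reacting atoms form a ring of four atoms.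

The forecaster reasoned that this four-center exchange of one sigma bond and one pi bond would have no low-energy concerted path. It judged that the substituents would give only weak polar help. The nitrogen on C9 should push electron density onto C2, and the carbonyl group should make C1 electrophilic. The forecaster argued that neither an acyl-anion-like fragment nor a cation beside the hydroxyl group would make a good intermediate. It pictured a four-membered, partly diradical arrangement that would lose part of a carbon-carbon sigma bond without compensation. The forecaster concluded that the barrier would stand well above those of ordinary cycloadditions or ene reactions. The forecaster thought that the forbidden nature of the exchange would make the transition state central. The breaking C7-C1 should be clearly stretched at that point, and the forming C7-C2 should be somewhat longer than it.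

Now let us take the same structures to the calculation, beginning with the bond that must break. Partner A enters the path with a C7-C1 distance of 1.52 Å at the reactant end of the path. The optimised saddle point has a C7-C1 distance of 1.93 Å at the transition state. The forecast of 2.05 Å for C7-C1 came out 0.12 Å too long, which counts as a hit.

Now look across the ring to the new bond at C2. Here the saddle point has a C7-C2 distance of 2.37 Å. The forecast of 2.25 Å for C7-C2 came out 0.12 Å too short, which counts as a hit. The remaining new bond joins C1 to C9. For this pair, C1-C9 at the transition state, 1.66 Å, is shorter than C7-C2, 2.37 Å. The product end of the path has a C7-C2 distance of 1.53 Å at the product end of the path and a C1-C9 distance of 1.53 Å.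

Lengths are one measure of the saddle point, and we can add a second. For that measure, by bond order is meant the Wiberg bond order in the IAO basis, by charge the IAO charge, at B3LYP-D3(BJ)/def2-SVP. The bond order of C7-C2 at the transition state, 0.25, is smaller than that of C1-C9, 0.69. Around the ring, the saddle point also has a bond order of 0.52 for C7-C1 at the transition state and a bond order of 1.15 for C9-C2. Counted as progress, C7-C2 has covered 25% of the way to its product bond order, while C1-C9 has covered 72% of the way to its product bond order. C7-C1 has covered 46% of the way to its product bond order. The three forming and breaking bonds have made 48% of their change in bond order on average. The blind forecast that the transition state would be central holds: the saddle point is central. The path runs in one stage, and along the path C1-C9 changes before C7-C2.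

How much charge has crossed between the molecules at that point? Partner B has given up 0.29 e of charge at the transition state, and partner A has taken up 0.29 e of charge at the transition state. For the frontier orbitals of the separate molecules, the gap from the HOMO of partner B to the LUMO of partner A at B3LYP-D3(BJ)/def2-SVP, 4.4 eV, is smaller than the gap from the HOMO of partner A to the LUMO of partner B at B3LYP-D3(BJ)/def2-SVP, 8.4 eV.

That leaves the question you began with, the height of the climb. The level is ωB97M-V/def2-TZVP//B3LYP-D3(BJ)/def2-SVP in the gas phase and the energies are given in electronic energy, unless something else is named; a barrier is counted from the complex of the two partners. Over the whole step the calculation gives a reaction energy of -18.1 kcal/mol in electronic energy between the minima at the two ends of the path at ωB97M-V/def2-TZVP//B3LYP-D3(BJ)/def2-SVP in the gas phase. For the climb itself, with the saddle point and the minima on both sides kept as optimised at B3LYP-D3(BJ)/def2-SVP, the barrier in electronic energy above the complex of the two partners in the gas phase comes to 71.5 kcal/mol at B3LYP-D3(BJ)/def2-SVP, 71.5 kcal/mol at M06-2X/def2-TZVP and 71.8 kcal/mol at ωB97M-V/def2-TZVP. The blind forecast of 62.0 kcal/mol for the barrier in electronic energy above the complex of the two partners at ωB97M-V/def2-TZVP//B3LYP-D3(BJ)/def2-SVP in the gas phase came out 9.8 kcal/mol too low.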